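How high is the barrier of this step, and which energy does "the barrier" actually mean?

Start with the groups as drawn in `c1ccc([N+:5](=[CH2:8])[O-:9])cc1.CC[C:2]#[C:1]C>>CC[C:2]1=[C:1](C)[CH2:8][N:5](c2ccccc2)[O:9]1`. N5 carries a phenyl ring and is bonded to the methylene end C8 and to O9, which bears the negative charge. The alkyne carries a methyl group on C1 and an ethyl group on C2. Two bonds must form, C8-C1 and O9-C2, and so a five-membered ring closes; C8-N5 drops to a single bond.

The step drawn here, read from left to right, is a 1,3-dipolar cycloaddition of a nitrone to an alkyne.

The forecaster reasoned that an unactivated internal alkyne would leave a wide frontier orbital gap to the dipole, and that the barrier should climb with it. The forecaster thought that the phenyl group would have to twist partly out of conjugation at the saddle point. The forecaster reasoned that trading the triple bond and the nitrone double bond for two sigma bonds and a ring double bond should release a lot of energy, and that lost conjugation with the phenyl ring should trim it.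

Now we can put a figure on the climb. Here the level is ωB97M-V/def2-TZVP//B3LYP-D3(BJ)/def2-SVP in the gas phase, energies are told in electronic energy and a barrier is measured from the separated molecules, save where something else is named. The calculation gives a 12.0 kcal/mol barrier at ωB97M-V/def2-TZVP//B3LYP-D3(BJ)/def2-SVP in the gas phase, in electronic energy, above the separated molecules. The blind forecast of 22.0 kcal/mol for the barrier in electronic energy above the separated molecules at ωB97M-V/def2-TZVP//B3LYP-D3(BJ)/def2-SVP in the gas phase turned out 10.0 kcal/mol too high.

Keep that same saddle point and change the kind of energy, one step at a time. With zero-point energy included, the climb comes to a 13.1 kcal/mol barrier at ωB97M-V/def2-TZVP//B3LYP-D3(BJ)/def2-SVP in the gas phase, in electronic energy with zero-point energy, above the separated molecules. Enthalpy comes next, with a 12.7 kcal/mol barrier at ωB97M-V/def2-TZVP//B3LYP-D3(BJ)/def2-SVP in the gas phase, in enthalpy, above the separated molecules.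

The free energy of activation is the gap in Gibbs free energy between the saddle point and the starting molecules, the quantity that enters a rate equation.

In its plain form it stands as a 26.4 kcal/mol barrier at ωB97M-V/def2-TZVP//B3LYP-D3(BJ)/def2-SVP in the gas phase, in free energy (harmonic, 1 atm), above the separated molecules. Treating the low modes differently brings a 26.9 kcal/mol barrier at ωB97M-V/def2-TZVP//B3LYP-D3(BJ)/def2-SVP in the gas phase, in free energy (low modes after Grimme, 1 atm), above the separated molecules. A change of standard state brings a 24.5 kcal/mol barrier at ωB97M-V/def2-TZVP//B3LYP-D3(BJ)/def2-SVP in the gas phase, in free energy (harmonic, 1 M), above the separated molecules. With both changes in place, we arrive at a 25.0 kcal/mol barrier at ωB97M-V/def2-TZVP//B3LYP-D3(BJ)/def2-SVP in the gas phase, in free energy (low modes after Grimme, 1 M), above the separated molecules.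

Now hold the geometries still and vary the method instead. With the saddle point and the minima on both sides kept as optimised at B3LYP-D3(BJ)/def2-SVP, the barrier in electronic energy above the separated molecules in the gas phase comes to 6.9 kcal/mol at B3LYP-D3(BJ)/def2-SVP, 9.4 kcal/mol at M06-2X/6-31G(d), 10.0 kcal/mol at ωB97X-D/def2-SVP and 12.0 kcal/mol at ωB97M-V/def2-TZVP. Measured from the geometry's own method, in electronic energy in the gas phase, the change from B3LYP-D3(BJ)/def2-SVP to M06-2X/6-31G(d)//B3LYP-D3(BJ)/def2-SVP raises the barrier, counted from the separated molecules, by 2.5 kcal/mol. In electronic energy in the gas phase, the change from B3LYP-D3(BJ)/def2-SVP to ωB97X-D/def2-SVP//B3LYP-D3(BJ)/def2-SVP raises the barrier, counted from the separated molecules, by 3.1 kcal/mol.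

Finally, look at where the step leads. The path closes with a -44.3 kcal/mol reaction energy at ωB97M-V/def2-TZVP//B3LYP-D3(BJ)/def2-SVP in the gas phase, in electronic energy, between the minima at the two ends of the path. The calculation also shows a -43.1 kcal/mol reaction energy at B3LYP-D3(BJ)/def2-SVP in the gas phase, in electronic energy, between the minima at the two ends of the path. The step has a -52.9 kcal/mol reaction energy at ωB97M-V/def2-TZVP//B3LYP-D3(BJ)/def2-SVP in the gas phase, in electronic energy, between the separate, relaxed molecules of the two sides. For the energy of the whole step, the blind forecast of -38.0 kcal/mol for the reaction energy in electronic energy between the separate, relaxed molecules of the two sides at ωB97M-V/def2-TZVP//B3LYP-D3(BJ)/def2-SVP in the gas phase turned out 14.9 kcal/mol too high.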